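We begin with the bonds that have to change in `[c:4]1c(C)c2C(Oc3c(c(c4c(c3C)COC4=O)O)Oc2c(c1OC[CH:8]=[CH2:3])CO)=O>>C1(Oc2c(Oc3c(CO)c4OC[CH:8][CH2:3][c:4]4c(c31)C)c(O)c1c(COC1=O)c2C)=O`. C3-C4 forms, and C3-C8 becomes a single bond. The drawn structures show no bond breaking.

Let us place the atoms. C4 is a ring carbon with no hydrogen and an unpaired electron in the reactant. One neighbour of C4 carries a methyl group. The other neighbour carries the oxygen of the allyl ether, and the next ring carbon along bears the hydroxymethyl group. From that oxygen the chain runs through a methylene to C8 and on to the terminal carbon, C3. In the product C3 is a methylene bonded to C4, and the unpaired electron is drawn on C8.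

The change drawn is an attack of an aryl radical on an allyl group that makes a six-membered ring.

Now the questions for the board. How close are C3 and C4 at the transition state? What has happened to C3-C8 there?

The optimised transition state has C3-C4 of length 2.33 Å at the transition state, beside C3-C8 at 1.34 Å at the saddle. For the carbon-carbon double bond of the allyl group, we write up the two outer pictures as well: C3-C8 at 1.32 Å at the path's reactant end, and C3-C8 at 1.48 Å at the product end of the path. The new bond itself appears with C3-C4 at 1.52 Å at the path's product end.

How high is the climb, and where does the step come to rest? For the energies, barriers count from the path's first minimum, as gas-phase electronic energy. OrbMol v2 (a neural network potential) supplied the energies and geometries. The climb comes out as a barrier of 7.3 kcal/mol. For the step as a whole, the computation returns a -37.9 kcal/mol reaction energy from start to end of the path. The path was followed from one initial conformer. The potential imitates ωB97M-V in def2-TZVPD.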